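What happens, bond by bond and in energy, in the step `[CH3:1][OH:6].COc1ccc([C@@H](C)[CH:8]=[O:4])cc1>>[CH2:1]=[O:6].COc1ccc([C@@H](C)[CH2:8][OH:4])cc1`?

C1 carries O6, H1 and two further hydrogens, and O6 carries H6. C8 is an aldehyde carbon: it carries one hydrogen, is double-bonded to O4, and is joined to a carbon bearing a methyl group and a benzene ring. That ring has a methoxy group para to the branching carbon. Two bonds form, H1-C8 and H6-O4, and two break, H1-C1 and O6-H6. As drawn, C1-O6 rises to a double bond and C8-O4 drops to a single bond.

The step drawn here, read from left to right, is an uncatalysed transfer of two hydrogens from an alcohol to a carbonyl group.

The forecaster reasoned that the double bond at C1 would be the least stable kind, since C1 would have no stabilising substituent. The forecaster judged that the aldehyde would already be stabilised by its branching alkyl group and, mistakenly, by its electron-rich ring, which a saturated carbon keeps out of conjugation with the carbonyl group. The forecaster concluded that the direction as drawn would cost energy and that the transition state would be late. The forecaster reasoned that H6 passing between two oxygens should be the cheap motion and that O4 would draw it across, so O6-H6 should change before H1-C1. Both motions were expected to belong to a single passage through one transition state, with no intermediate. The forecaster expected the barrier to be pushed up by the unfavourable direction and by the lack of any acid, base or metal to assist.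

The level is B3LYP-D3(BJ)/def2-SVP in the gas phase and the energies are given in electronic energy, unless something else is named; a barrier is counted from the complex of the two partners. By bond order is meant the Wiberg bond order in the IAO basis.

Where does the transition state lie? The transition state lies at 46% of the stretch of the path in which the bonds change. H1 and H6 are the atoms to watch: at 46% of the stretch of the path in which the bonds change the electronic energy at B3LYP-D3(BJ)/def2-SVP in the gas phase is 33.5 kcal/mol above the complex of the two partners, with H1-C8 at 1.34 Å (bond order 0.46), H6-O4 at 1.18 Å (0.46), H1-C1 at 1.34 Å (0.47), O6-H6 at 1.21 Å (0.42). The step has a barrier of 33.5 kcal/mol in electronic energy above the complex of the two partners at B3LYP-D3(BJ)/def2-SVP in the gas phase, and beside it stands a barrier of 37.4 kcal/mol in electronic energy above the complex of the two partners at ωB97M-V/def2-TZVP//B3LYP-D3(BJ)/def2-SVP in the gas phase. The blind forecast of 46.0 kcal/mol for the barrier in electronic energy above the complex of the two partners at B3LYP-D3(BJ)/def2-SVP in the gas phase came out 12.5 kcal/mol too high. As to the place of the saddle point, the blind forecast that the transition state would be late does not hold: judged by how far the bond changes have come, the transition state is central.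

Do H1-C1 and O6-H6 change together or one after the other? At the transition state, H1-C8, H6-O4, H1-C1 and O6-H6 are about equally far along. The blind forecast that O6-H6 would change before H1-C1 along the path stays open: the calculation does not settle it. For the shape of the path, the forecast that the path would run in one stage holds: along the path the bonds change in one stage.

Then the bonds to read are H1-C1 and O6-H6: at 98% of the stretch of the path in which the bonds change the electronic energy at B3LYP-D3(BJ)/def2-SVP in the gas phase is 16.1 kcal/mol above the complex of the two partners, with H1-C8 at 1.11 Å (bond order 0.88), H6-O4 at 0.98 Å (0.78), H1-C1 at 1.92 Å (0.06), O6-H6 at 1.71 Å (0.09). At 98% of that stretch the path is not yet at its end: the energy there lies 7.0 kcal/mol above the minimum at the product end of the path. The calculation gives a reaction energy of 9.1 kcal/mol in electronic energy between the minima at the two ends of the path at B3LYP-D3(BJ)/def2-SVP in the gas phase.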